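The forecaster could see the drawn structures, the bonds that change, the level and the medium, and it could see no number of the calculation. The reaction before it is `Fc1ccc([C:7]#[N+:6][O-:9])cc1.N#C[C:5]#[C:4]C#N>>N#C[c:5]1[c:7](-c2ccc(F)cc2)[n:6][o:9][c:4]1C#N`. Two bonds form, C7-C5 and O9-C4, and they close a ring of five atoms: C4, C5, C7, N6 and O9. As drawn, C7 is triply bonded to N6, N6 bears a formal positive charge and O9 a formal negative one. C4 and C5 are joined by a triple bond, and each of them carries a cyano group. C7 carries the fluorophenyl group, and it keeps that group in the product ring. The drawing leaves open how high the saddle point stands and how long the forming bonds are there.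

As drawn, from left to right, this step is a 1,3-dipolar cycloaddition of a nitrile oxide to an alkyne. Partner A is `[O-:9][N+:6]#[C:7]c1ccc(F)cc1`, which bears N6, C7 and O9, and partner B is `N#C[C:5]#[C:4]C#N`, which bears C4 and C5.

The forecaster reasoned that the two cyano groups would make partner B extremely electron poor. The forecaster argued that the empty orbital of partner B would lie low and that the gap to the filled orbital of partner A would be small. The barrier should then be low. A ring closure releasing much energy over a low barrier was expected to have an early transition state with long forming bonds. The forecaster mistook C7 for the more nucleophilic end of partner A, which in a nitrile oxide is the oxygen. On that account C7-C5 should be the shorter of the two forming bonds at the transition state, with O9-C4 the longer.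

Now the saddle point itself. The optimised structure has a C7-C5 distance of 2.25 Å at the transition state: the forecast of 2.20 Å for C7-C5 was 0.05 Å too short, which counts as a hit. For the carbon-oxygen bond the calculation finds an O9-C4 distance of 2.16 Å, and the forecast of 2.40 Å for O9-C4 was 0.24 Å too long. For comparison, the closed ring has a C7-C5 distance of 1.45 Å at the product end of the path and an O9-C4 distance of 1.34 Å.

Distances alone leave open how far each bond has come, and bond orders speak to that; the bond orders are of Wiberg's kind, in the IAO basis and the charges are IAO charges, at B3LYP-D3(BJ)/def2-SVP. The bond order of C7-C5 at the transition state, 0.25, and that of O9-C4, 0.24, are about the same. Within partner A the computed structure has a bond order of 1.42 for N6-O9 at the transition state and a bond order of 2.10 for C7-N6, and within partner B it has a bond order of 2.26 for C5-C4. C7-C5 has made 21% of its change in bond order, and O9-C4 has made 21% of its change in bond order. C7-C5 and O9-C4 are about equally far along at the transition state, with a synchronicity of 0.99 at the transition state. The path runs in one stage. The blind forecast that the transition state would be early holds: the transition state is early.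

Charge also passes between the two molecules on the way to this point. Partner A has given up 0.16 e of charge at the transition state, and partner B has taken up 0.16 e of charge at the transition state.

What remains is the energy of all this. For the energies that now enter, unless something else is named, barriers are counted from the complex of the two partners and given in electronic energy, in the gas phase, at ωB97M-V/def2-TZVP//B3LYP-D3(BJ)/def2-SVP. What does the geometry of the saddle point cost each molecule? The electronic distortion energy of partner A at B3LYP-D3(BJ)/def2-SVP in the gas phase, 16.2 kcal/mol, is larger than that of partner B, 10.4 kcal/mol. Against that cost stands an electronic interaction energy of -18.9 kcal/mol between the two distorted partners at the transition state at B3LYP-D3(BJ)/def2-SVP in the gas phase. Over the whole path the calculation gives a reaction energy of -77.9 kcal/mol in electronic energy between the minima at the two ends of the path at ωB97M-V/def2-TZVP//B3LYP-D3(BJ)/def2-SVP in the gas phase. The height of the saddle point comes last. The barrier in electronic energy above the complex of the two partners in the gas phase, always with the saddle point and the minima on both sides as optimised at B3LYP-D3(BJ)/def2-SVP, comes to 14.1 kcal/mol at B3LYP-D3(BJ)/def2-SVP, 12.1 kcal/mol at B3LYP-D3(BJ)/6-31G(d), 13.1 kcal/mol at PBE0-D3(BJ)/def2-SVP, 12.8 kcal/mol at PBE0-D3(BJ)/def2-TZVP and 14.5 kcal/mol at ωB97M-V/def2-TZVP. The blind forecast of 11.5 kcal/mol for the barrier in electronic energy above the complex of the two partners at ωB97M-V/def2-TZVP//B3LYP-D3(BJ)/def2-SVP in the gas phase was 3.0 kcal/mol too low.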